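`C[C:6](C)=[C:9](O)[CH:8](N)[OH:2]`

Four atoms make up the ring in which the bonds change at the saddle point: O2, C8, C9 and C6. In the reactant `C[C:6](C)=[C:9](O)[CH:8](N)[OH:2]` the hydroxyl oxygen O2 sits on C8, the carbon that also carries the amino group. C8 is joined to C9, which bears a hydroxyl group of its own, and C9 is doubly bonded to C6, the carbon with the two methyl groups. In the product `C[C:6](C)([OH:2])/[C:9](O)=[CH:8]/N` the same oxygen stands on C6. Read from the drawn structures, the step is a shift of the hydroxyl group across a chain of three carbons: C8-O2 breaks, C6-O2 forms, C6-C9 drops to a single bond and C9-C8 rises to a double bond. Nothing leaves the molecule and nothing joins it.

The saddle point and the minima on both sides of it were optimised at B3LYP-D3(BJ)/def2-SVP in the gas phase; every other level treated below is a single point on those geometries. Two questions are open for this case. How high is the barrier of such a shift through a ring of four atoms? And how does that number differ among the levels at hand?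

A convention is needed at this point: barriers are counted from the minimum at the reactant end of the path; unless something else is named they are given in electronic energy, in the gas phase, at B3LYP-D3(BJ)/def2-SVP.

The shifts are taken before the barriers themselves. The geometry's own level contains a dispersion term, and its share can be isolated: at B3LYP-D3(BJ)/def2-SVP, in electronic energy, the D3(BJ) dispersion term lowers the barrier, counted from the minimum at the reactant end of the path, by 1.1 kcal/mol. What does a single point with another functional and another basis set do to the number? Here the calculation finds that, in electronic energy in the gas phase, the change from B3LYP-D3(BJ)/def2-SVP to ωB97M-V/def2-TZVP//B3LYP-D3(BJ)/def2-SVP moves the barrier, counted from the minimum at the reactant end of the path, by 0.1 kcal/mol, which counts as about the same.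

With the shifts stated, the barriers can be set side by side for this one saddle point, and no verdict among the levels is offered: the barrier in electronic energy above the minimum at the reactant end of the path in the gas phase, always with the saddle point and the minima on both sides as optimised at B3LYP-D3(BJ)/def2-SVP, comes to 55.5 kcal/mol at B3LYP-D3(BJ)/def2-SVP, 56.6 kcal/mol at B3LYP/def2-SVP and 55.3 kcal/mol at ωB97M-V/def2-TZVP.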